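`C=[C:6]([C:2](N)=O)[C:5](N)=[O:4]`

Two primary amide groups sit on one carbon of a terminal alkene. That carbon, C6, carries the methylene end through its double bond and is joined by single bonds to the two carbonyl carbons, C2 and C5. The reaction as drawn is `C=[C:6]([C:2](N)=O)[C:5](N)=[O:4]>>C=[C:6]=[C:5](N)[O:4][C:2](N)=O`. What is called its class here: steps of two public data sets, computed anew, whose bonds form, break and change in order between the same elements and in the same pattern as this one's.

As drawn, the reactant is a symmetrical diamide: the two amide groups are alike, each with a carbonyl oxygen and an amino group on its carbonyl carbon, and the labels pick out one of them as the group that moves. C2 bears its own oxygen and its amino group, and neither of these takes part in any bond change. C5 bears O4 as its carbonyl oxygen, along with an amino group of its own. The methylene end carries two hydrogens and stands outside the list of changing bonds. No hydrogen moves in this step, and reactant and product are isomers.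

Four bonds change, all among C2, C5, C6 and O4. The C2-C6 bond breaks, and C2 leaves C6 with its oxygen and amino group still attached. The C2-O4 bond forms. C5-O4 drops to a single bond, and C5-C6 rises to a double bond. At the saddle point these reacting atoms form a ring of four atoms. The product is an allene: C6 now carries two double bonds, one to the methylene end and one to C5. O4 now links C5, which still bears its amino group, to C2, giving a carbamate unit.

Gas phase, electronic energies, barriers from the minimum at the reactant end of the path; the geometries come from B3LYP-D3(BJ)/def2-SVP. 73.1 kcal/mol at B3LYP/def2-SVP, 73.8 kcal/mol at B3LYP-D3(BJ)/def2-SVP: this step's barrier moves by +0.7 kcal/mol between the two. Among the 241 steps of its class computed alike the median move is +0.3 kcal/mol; between -0.4 kcal/mol and +0.7 kcal/mol lie eight of ten: this step lies at the upper edge of that span. A small median move, +0.3 kcal/mol: what counts on a next step of this class computed alike is the allowance, 0.7 kcal/mol around the barrier at B3LYP/def2-SVP with the median added: it held in eight of ten or more of these steps. For this step too the sum came within the allowance: 73.4 kcal/mol, 0.4 kcal/mol from its barrier at B3LYP-D3(BJ)/def2-SVP; taken as it is, the barrier at B3LYP/def2-SVP misses that at B3LYP-D3(BJ)/def2-SVP by 0.7 kcal/mol; this step is one of the 241 steps counted.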